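`O=C[C@H:3]1[CH2:7][CH:9]=[N:4]1`

C7-C3 breaks, N4-C3 rises to a double bond, C7-C9 rises to a double bond, and C9-N4 drops to a single bond. That is everything that happens to the bonds of the skeleton in this step.

The reactant, for my own reference, is `O=C[C@H]1CC=N1`, with labels `O=C[C@H:3]1[CH2:7][CH:9]=[N:4]1`. It is a four-membered ring of three carbons and one nitrogen, with one carbon-nitrogen double bond inside the ring. Going round by label: C3 is joined to C7, C7 to C9, C9 to N4, and N4 to C3. C3 is the saturated carbon on nitrogen. It carries one hydrogen and the formyl group, and it is the stereocentre of the molecule. C7 is a ring methylene with two hydrogens. C9 is the doubly bonded ring carbon and carries one hydrogen. N4 has its two ring neighbours and nothing else. The formyl group is the one substituent in the molecule, and it stands directly on a reacting atom, C3.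

The product is `C=C/N=C\C=O`, with labels `O=C/[CH:3]=[N:4]\[CH:9]=[CH2:7]`. It is an open chain with no ring left. Reading along the chain: the formyl carbon, then C3, N4, C9 and C7. The formyl group stays on C3, which now has one hydrogen and is a stereocentre no longer. N4 now carries a vinyl group made of C9 and C7, and C7 is its terminal methylene. The carbon-nitrogen double bond of the product is drawn in the (Z) form, with the formyl group and the vinyl group on the same side of it.

This reaction's class has a card, which rests on 44 reactions of our own computing; each is, as drawn, a four-electron ring opening of a 1-azetine, and has a path that joins its two ends; all of them are computed here along the path that forms the new carbon-nitrogen double bond in the (Z) form, and start from a 1-azetine with a group at position 4, the saturated carbon on nitrogen. Energies are electronic energies at ωB97M-V/def2-TZVP//B3LYP-D3(BJ)/def2-SVP in the gas phase; a barrier counts from the minimum at the reactant end of the path. The card's median barrier is 39.2 kcal/mol, and eight of ten of its barriers lie between 35.7 kcal/mol and 42.9 kcal/mol. The card's test on itself: each member is left out in turn and given the median of the others; the mean absolute error is 1.9 kcal/mol, and 68% of the estimates lie within two kcal/mol. Left out in its turn, this reaction is given 39.2 kcal/mol. The barrier from the calculation itself is 29.1 kcal/mol. Against the card's middle eight tenths this barrier lies under the span's lower end. At 10.1 kcal/mol too high, the estimate's miss is larger than the card's mean error of 1.9 kcal/mol. At the saddle point, for C7-C3 eight of ten of the card's reactions have 2.13 Å to 2.17 Å, the card estimates 2.16 Å, and the calculation gives 2.10 Å. Judged by how far the bond changes have come, the transition state is central.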